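`C1[C@H]2O[C@H]2[CH2:8][O:1]1`

Make H8a-H8b, break C8-H8a and C8-H8b, all in one reaction as drawn: `C1[C@H]2O[C@H]2[CH2:8][O:1]1>>C1[C@H]2O[C@H]2[C-:8]=[O+:1]1.[H][H]`. What changes in this step is this: a hydrogen-hydrogen bond forms, two carbon-hydrogen bonds break and a carbon-oxygen single bond becomes a double bond; the class of this step holds steps that start from one molecule, taken from two public data sets and computed anew, that share one pattern of such changes with it. In the steps of one class the same bonds change and the same ones share an atom; the members have at most 8 non-hydrogen atoms.

The reactant `[CH2:8]1[O:1]C[C@H]2O[C@@H]12` is one small bicyclic molecule. Its five-membered ring runs from O1 to C8, on to a methine carbon, a second methine carbon and a methylene carbon, and closes back on O1. The two methine carbons also share a three-membered ring with an unlabelled oxygen: an epoxide fused onto the five-membered ring. C8 is a methylene carbon as well. It bears H8a and H8b, and its two remaining bonds go to O1 and to one of the methine carbons. O1 has two single bonds, one to C8 and one to the unlabelled methylene carbon, and it carries no formal charge. In this step H8a-H8b forms, and C8-H8a and C8-H8b break. At the saddle point C8, H8a and H8b form a ring of three atoms, and O1 lies outside it. New in the product `[C-:8]1=[O+:1]C[C@H]2O[C@@H]12` is the C8-O1 double bond, with C8 bearing no hydrogen and a formal negative charge, and O1 bearing a formal positive charge. The second product is the hydrogen molecule `[H][H]`.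

Measured from the minimum at the reactant end of the path, the two barriers share one level, B3LYP-D3(BJ)/def2-SVP, which also gave geometries and harmonic frequencies; the gas counts as ideal, 1 atm, 298.15 K; in this class one molecule passes through the saddle point. From electronic to Gibbs free energy a barrier adds three changes: zero-point energy, thermal enthalpy, and entropy times minus the temperature. This step has an electronic barrier of 85.6 kcal/mol; in free energy it stands at 79.0 kcal/mol: a correction of -6.6 kcal/mol. A lone molecule gives up neither its translation nor much of its rotation on the way up, so the entropy term stays small: -0.1 kcal/mol. In the 64 steps counted for this class the median correction is -6.5 kcal/mol, four in five from -7.2 kcal/mol to -6.1 kcal/mol; this step's correction lies inside that range. To estimate a further step of this class, take 6.5 kcal/mol off its electronic barrier and expect to be within 0.7 kcal/mol, as for at least four in five counted steps. Here: 79.1 kcal/mol with the median correction, 79.0 kcal/mol by the calculation: 0.1 kcal/mol apart, inside the margin.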